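`C[C@H:9]1[CH:8]=[C:1](C2CCC2)[CH2:4][S:2]1(=O)=O>>C/[CH:9]=[CH:8]/[C:1](C1CCC1)=[CH2:4].O=[S:2]=O`

`CC(=O)[C:1]1=[CH:8][C@H:9](C)[S:2](=O)(=O)[CH2:4]1>>CC(=O)[C:1](/[CH:8]=[CH:9]/C)=[CH2:4].O=[S:2]=O`

As drawn, from left to right, either reaction is a cheletropic loss of sulfur dioxide from a 3-sulfolene to a diene.

One group separates the two structures: C1 carries a cyclobutyl ring in the cyclobutyl member and an acetyl group in the acetyl member, the ring bound through one of its carbons and the acetyl group through its carbonyl carbon. The rest of the two reactants is identical. Each reactant is a five-membered ring of four carbons and one sulfur, and the sulfur bears two oxygens. Going round the ring from S2, one meets the methylene carbon C4, then C1, then C8, then C9, which bears a methyl group and is bonded to S2. C8 and C1 share the ring's double bond. In both reactions C9-S2 breaks and C4-S2 breaks, and no new bond forms between atoms that were apart. C8-C1 drops to a single bond, C1-C4 rises to a double bond, and C9-C8 rises to a double bond. The varied group stands on C1, an atom with no bond to sulfur, next to C4, which loses its bond to S2. The products are sulfur dioxide, made of S2 and its two oxygens, and an open-chain diene running from the methyl group through C9, C8 and C1 to C4, with the varied group still on C1.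

Every barrier below is an electronic energy in the gas phase; both members' barriers are counted from the reactant at its lowest located minimum; one set of geometries, from B3LYP-D3(BJ)/def2-SVP, serves both levels; at 1.0 kcal/mol or less a gap counts as too close to call.

At B3LYP-D3(BJ)/def2-SVP, the cyclobutyl member has a barrier of 19.7 kcal/mol and the acetyl member one of 19.2 kcal/mol; with 0.5 kcal/mol between the two, the barriers are too close to call.

At ωB97M-V/def2-TZVP one finds a barrier of 34.5 kcal/mol for the cyclobutyl member and of 32.9 kcal/mol for the acetyl member; the acetyl member's is the lower by 1.6 kcal/mol.

Set against B3LYP-D3(BJ)/def2-SVP, ωB97M-V/def2-TZVP moves the cyclobutyl member's barrier by +14.8 kcal/mol and the acetyl member's by +13.7 kcal/mol; with its sign, as the acetyl member's barrier less the cyclobutyl member's, the gap reads -0.5 kcal/mol and then -1.6 kcal/mol: a move of 1.1 kcal/mol.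

Over 438 counted pairs, made of 294 reactions of this class, by size, the median move is 13.9 kcal/mol for a barrier and 0.6 kcal/mol for a gap, and eight gaps of ten move by 1.2 kcal/mol or less; taken over the 266 pairs whose gap is called at B3LYP-D3(BJ)/def2-SVP: the same order at ωB97M-V/def2-TZVP in 229, the other order in none, too close to call in 37; this pair is among those counted.

With a further pair of the class in view, take the gap at B3LYP-D3(BJ)/def2-SVP as the estimate of the gap at ωB97M-V/def2-TZVP, usually to within 1.2 kcal/mol; a barrier by itself moves by 13.9 kcal/mol in the median, at least twice as far as a gap (0.6 kcal/mol); how true either level is lies outside these numbers.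

With 1.1 kcal/mol, the move of this pair's gap lies within the allowance of 1.2 kcal/mol; too close to call at B3LYP-D3(BJ)/def2-SVP, the pair's order is called at ωB97M-V/def2-TZVP: the acetyl member has the lower barrier.

How often such an estimate holds was counted on some computed cases of the class; for further cases it may hold less often.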